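Let us begin with what the forecaster could see: the structures on the board, the list of bonds that change, and what was being asked. It saw no energy, no distance and no bond order from the calculation. We write the reaction out so that we all have it in front of us: `[H]/N=[C:3](C)/[N:7]=[C:5](/CC)[O:6]C>>[H]/N=[C:3](\C)[O:6]C.CC[C:5]#[N:7]`.

Read the left side slowly. C3 carries a methyl group and an imine nitrogen bearing hydrogen, and it is joined to N7. N7 is double-bonded to C5, and C5 carries an ethyl group and O6, the oxygen of the methoxy group. On the right stand two molecules. In one, C3 holds O6 in place of N7. In the other, the ethyl group sits on C5, and C5-N7 has risen to a triple bond. So C3-O6 forms, while N7-C3 and C5-O6 break.

The forecaster pictured one concerted shift of the methoxy group from C5 to C3, through a ring of the four atoms C3, N7, C5 and O6. It thought the oxygen would have to slide across a nearly planar conjugated frame. The forecaster reasoned that orbital overlap would be poor in a four-center shift of this kind. It expected the imine nitrogen on C3 and the methyl and ethyl groups to temper the climb by stabilising the developing separation of charge. The forecaster judged that these opposing effects would fix the height of the barrier.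

For the lengths, the forecaster expected C5-O6 to be stretched but unbroken, since the oxygen would have to stay within reach of both carbons. It expected N7-C3 to lengthen substantially as nitrile character developed. The forecaster reasoned that the step would run downhill, yet that both cleavages would have to be appreciably advanced for C3-O6 to form. It expected a central saddle point, neither reactant-like nor product-like.

Now we turn to the calculation, and we take the barrier, then the lengths, then the look of the saddle point. For the energies, the level is ωB97M-V/def2-TZVP//B3LYP-D3(BJ)/def2-SVP in the gas phase and the energies are given in electronic energy, unless something else is named; a barrier is counted from the minimum at the reactant end of the path. The climb comes out as a 67.3 kcal/mol barrier in electronic energy above the minimum at the reactant end of the path at ωB97M-V/def2-TZVP//B3LYP-D3(BJ)/def2-SVP in the gas phase. The blind forecast of 38.0 kcal/mol for the barrier in electronic energy above the minimum at the reactant end of the path at ωB97M-V/def2-TZVP//B3LYP-D3(BJ)/def2-SVP in the gas phase was 29.3 kcal/mol too low.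

Next we go to the board and mark the distances, beginning with the bond between the nitrogen and the carbon that receives the oxygen. The optimised reactant has an N7-C3 distance of 1.40 Å at the reactant end of the path, and the saddle point has an N7-C3 distance of 1.93 Å at the transition state. The forecast of 1.78 Å for N7-C3 was 0.15 Å too short, which counts as a hit.

We move across the ring to the oxygen's old partner. Here the reactant shows a C5-O6 distance of 1.37 Å at the reactant end of the path, and the saddle point shows a C5-O6 distance of 1.69 Å at the transition state. The forecast of 1.85 Å for C5-O6 was 0.16 Å too long.

The new bond completes the ring on the board. The computed saddle point has a C3-O6 distance of 1.73 Å, set against a C3-O6 distance of 1.35 Å at the product end of the path.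

Lengths alone leave us with a drawing, so we add bond orders to it. By bond order is meant the Wiberg bond order in the IAO basis, by charge the IAO charge, at B3LYP-D3(BJ)/def2-SVP. The three bonds that form or break stand at a bond order of 0.53 for C3-O6 at the transition state, a bond order of 0.40 for N7-C3 and a bond order of 0.53 for C5-O6. The fourth bond in the ring carries a bond order of 2.25 for C5-N7.

How far has each bond come? C3-O6 stands at 49% of its change in bond order; N7-C3 stands at 62% of its change in bond order; C5-O6 stands at 48% of its change in bond order. On average the three forming and breaking bonds stand at 53% of their change in bond order.

That leaves the place of the saddle point on the path. The blind forecast that the transition state would be central holds: the saddle point is central.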